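Two molecules stand at the start of both paths, `[CH:6]#[N+:7][S-:3]` and `[CH:2]1=[C:1](c2ccco2)CCC1`. One is a chain of C6, N7 and S3, with a formal positive charge on N7 and a formal negative charge on S3. The other is a five-membered carbocycle with a ring double bond between C1 and C2; C1 carries the furan ring and C2 carries a hydrogen. Both ends of the chain must bond to that double bond, and the fork lies in which end goes to which carbon.

Path 2 is drawn as `[CH:6]#[N+:7][S-:3].c1coc([C:1]2=[CH:2]CCC2)c1>>c1coc([C@@:1]23CCC[C@@H:2]2[S:3][N:7]=[CH:6]3)c1`, in which C6-C1 forms and S3-C2 forms. Path 1 is drawn as `[CH:6]#[N+:7][S-:3].c1coc([C:1]2=[CH:2]CCC2)c1>>c1coc([C@@:1]23CCC[C@@H:2]2[CH:6]=[N:7][S:3]3)c1`, in which C6-C2 forms and S3-C1 forms. On either path C1-C2 drops to a single bond. C6-N7 is drawn triple in the chain and double in each product. Each product holds a new five-membered ring. Going round it on path 2 one meets C1, C6, N7, S3 and C2; on path 1 the sequence is C2, C6, N7, S3 and C1. The two products are constitutional isomers: sulfur is bonded to the carbon with the furan ring on path 1 and to the carbon with the hydrogen on path 2.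

Three questions stand open. How far has each new bond come at each saddle point? How high does each barrier stand above the common start, and can the two paths be told apart in energy? Where do the two saddle points differ in charge?

By bond order is meant the Wiberg bond order in the IAO basis, by charge the IAO charge, at B3LYP-D3(BJ)/def2-SVP. Take path 2. The optimised structure has C6-C1 at 2.22 Å and S3-C2 at 2.75 Å at the transition state of path 2. Which of the two new bonds has come further here? C6-C1 and S3-C2 are about equally far along at the transition state of path 2. Path 1 comes to a saddle point with C6-C2 at 2.16 Å and S3-C1 at 3.17 Å at the transition state of path 1. Again, which bond has come further? At the transition state of path 1, C6-C2 is further along than S3-C1. Along the reaction coordinate, the transition state is early in both paths.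

Now the energies. Energies are given in electronic energy at ωB97M-V/def2-TZVP//B3LYP-D3(BJ)/def2-SVP in the gas phase, unless something else is named, and a barrier is counted from the separated molecules. The calculation sets the two barriers side by side: the barrier in electronic energy above the separated molecules at ωB97M-V/def2-TZVP//B3LYP-D3(BJ)/def2-SVP in the gas phase on path 1, 9.0 kcal/mol, and that on path 2, 9.1 kcal/mol, are about the same. Seen as a gap, the barrier in electronic energy above the separated molecules at ωB97M-V/def2-TZVP//B3LYP-D3(BJ)/def2-SVP in the gas phase of path 2 and that of path 1 lie 0.1 kcal/mol apart, which counts as about the same. On the verdict, path 1 and path 2 lie too close to name a winner. Beyond the saddle points lie the two products, and the reaction energy in electronic energy between the separate, relaxed molecules of the two sides at ωB97M-V/def2-TZVP//B3LYP-D3(BJ)/def2-SVP in the gas phase on path 1, -50.7 kcal/mol, and that on path 2, -50.9 kcal/mol, are about the same.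

Where, then, do the two saddle points differ? Take the atoms of the chain that form bonds. At the carbon end, the charge on C6 at the transition state of path 1, -0.05 e, and that at the transition state of path 2, -0.04 e, are about the same. At the sulfur end, the charge on S3 at the transition state of path 2, 0.01 e, is more positive than that at the transition state of path 1, -0.05 e. The carbons of the ring double bond come next. Path 1 has C1 with a charge of 0.01 e at the transition state of path 1 and C2 with a charge of -0.16 e. Path 2 has C1 with a charge of -0.04 e at the transition state of path 2 and C2 with a charge of -0.12 e.

A second pair of barriers exists for the same two saddle points: the barrier in electronic energy above the separated molecules at B3LYP-D3(BJ)/def2-SVP in the gas phase on path 1, 2.4 kcal/mol, is lower than that on path 2, 5.2 kcal/mol.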